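How does this open chain of atoms turn into a ring, and how high is the climb on the way there?

That is a good question, and the way to answer it is to begin with the drawing and read it slowly. Here is the reaction as drawn, with the reacting atoms numbered: `CCc1ccc(/[N:8]=[CH:1]/[C:2](C)=[N+:3]=[N-:5])cc1>>CCc1ccc(-[n:8]2[cH:1][c:2](C)[n:3][n:5]2)cc1`. The step drawn here, read from left to right, is a ring closure of an alpha-diazoimine to a 1,2,3-triazole.

Stay for now at the reactant end of the path, on the left of the arrow. A benzene ring with an ethyl group at the para position is attached to N8. N8 is double-bonded to C1, and C1 carries one hydrogen. C1 is joined by a single bond to C2, and C2 carries a methyl group. C2 is double-bonded to N3, which bears a formal positive charge, and N3 is double-bonded to N5, which bears a formal negative charge. Read in order, that gives a chain of five atoms: N8, C1, C2, N3, N5. N8 and N5 stand at its two ends, and the drawing shows no bond between them.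

Now look to the right of the arrow. The product holds a five-membered ring with three nitrogens and two carbons, and no formal charges are drawn. The methyl group is still on C2 and the benzene ring is still on N8. One bond has to form to make that ring: N8-N5.

Your question now splits into smaller ones. How many stages does the path have? Where along it does the transition state lie? How high is the barrier? And what does the whole step give back in energy?

Two conventions come next, so that the numbers carry a clear meaning. To start with, unless something else is named, an energy here is an electronic energy at B3LYP-D3(BJ)/def2-SVP in the gas phase, and a barrier is counted from the minimum at the reactant end of the path. For the bonds, the bond orders are of Wiberg's kind, in the IAO basis. Besides N8-N5, three other bonds change in the calculation: C1-C2 gains double-bond character, and the orders of N8-C1 and N3-N5 fall.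

On the number of stages, the path has a single stage.

Next comes the transition state. The transition state lies at 28% of the stretch of the path in which the bonds change. Look there at the gap between the two ends of the chain, N8 and N5: at 28% of the stretch of the path in which the bonds change the electronic energy at B3LYP-D3(BJ)/def2-SVP in the gas phase is 6.6 kcal/mol above the minimum at the reactant end of the path, with N8-N5 at 2.31 Å (bond order 0.29).

The climb is a barrier in electronic energy above the minimum at the reactant end of the path at B3LYP-D3(BJ)/def2-SVP in the gas phase that comes to 6.6 kcal/mol. Right beside it stands a barrier in electronic energy above the minimum at the reactant end of the path at ωB97M-V/def2-TZVP//B3LYP-D3(BJ)/def2-SVP in the gas phase that comes to 8.9 kcal/mol.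

Where does that place the transition state in terms of the bonds? Judged by how far the bond changes have come, the transition state is early.

Now stay with the new bond. At what point does it pass the middle of its change? N8-N5 reaches half of its change at 62% of the stretch of the path in which the bonds change.

Then cross to the far side of the barrier and look at the same two atoms again. At 97% of the stretch of the path in which the bonds change the electronic energy at B3LYP-D3(BJ)/def2-SVP in the gas phase is 12.7 kcal/mol below the minimum at the reactant end of the path, with N8-N5 at 1.45 Å (bond order 1.13). At 97% of that stretch the path is not yet at its end: the energy there lies 8.8 kcal/mol above the minimum at the product end of the path. The step has a -21.5 kcal/mol reaction energy in electronic energy between the minima at the two ends of the path at B3LYP-D3(BJ)/def2-SVP in the gas phase.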